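`[BH3-:9][NH3+:3].N#CC[N:4]=[CH2:7]>>[BH2:9][NH2:3].N#CC[NH:4][CH3:7]`

`[BH3-:9][NH3+:3].C1CC([N:4]=[CH2:7])C1>>[BH2:9][NH2:3].C1CC([NH:4][CH3:7])C1`

Taken from left to right as drawn, the one reaction is a transfer of two hydrogens from an amine borane to an imine and so is the other.

The amine borane on the left-hand side is the same in the cyanomethyl member and the cyclobutyl member, and so is the molecule it leaves on the right-hand side, a boron-nitrogen molecule with B9 and N3 each carrying two hydrogens. Its partner on the left-hand side is, in each member, an imine with a methylene end, C7, double-bonded to N4; on the right-hand side stands a secondary amine with a methyl group at C7. The right-hand side has H3-N4 and H9-C7, bonds absent on the left-hand side. H3-N3 and B9-H9 are gone, and C7-N4 drops to a single bond. The group that changes from one member to the other is the one on N4: a cyanomethyl group in the cyanomethyl member, a cyclobutyl group in the cyclobutyl member. On both sides that group stands on N4 itself, an atom whose bonds change, through a methylene carbon bearing the cyano group in the one and through a carbon of the four-membered ring in the other.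

What is compared throughout is the electronic reaction energy in the gas phase; right-hand side less left-hand side, taken between the separate, relaxed molecules of the two sides: that is either member's reaction energy; lower means further towards the negative; at 1.0 kcal/mol or less apart, two reaction energies are too close to call; at neither level is a structure relaxed again: reactants and products stand as optimised at B3LYP-D3(BJ)/def2-SVP. At B3LYP/def2-SVP the reaction energy of the cyanomethyl member is -35.0 kcal/mol and that of the cyclobutyl member -30.9 kcal/mol, so that the cyanomethyl member lies 4.1 kcal/mol lower. The reaction energies at B3LYP-D3(BJ)/def2-SVP are -35.3 kcal/mol (the cyanomethyl member) and -31.2 kcal/mol (the cyclobutyl member); the two differ by 4.1 kcal/mol, with the cyanomethyl member the lower. Run the cyclobutyl member's reaction forwards and the cyanomethyl member's backwards, on paper: the energy of that exchange is the cyclobutyl member's reaction energy less the cyanomethyl member's. The shifts from B3LYP/def2-SVP to B3LYP-D3(BJ)/def2-SVP are -0.3 kcal/mol (the cyanomethyl member) and -0.3 kcal/mol (the cyclobutyl member): the difference stays at +4.1 kcal/mol, the same to the tenth. For this class the count runs over 151 pairs, which draw on 125 reactions: a pair's difference changes by a median of 0.2 kcal/mol, against 0.3 kcal/mol for a reaction energy alone, both as sizes; in eight pairs out of ten the change is 0.7 kcal/mol or less; of 97 pairs with a lower member at B3LYP/def2-SVP, that member is still the lower at B3LYP-D3(BJ)/def2-SVP in 89, the other one in none, and the call is too close in 8; this pair is part of that count. If the pair is a new one of this class, estimate the difference at B3LYP-D3(BJ)/def2-SVP by the one at B3LYP/def2-SVP; eight times out of ten the two lie within 0.7 kcal/mol; in 89 of the 97 ranked pairs the lower member stays the same; for a single reaction energy the median shift is 0.3 kcal/mol, above the difference's 0.2 kcal/mol yet under two times that; agreement between the two settings is counted; the accuracy of either level is a separate matter. In this pair the difference is the same to the tenth at both settings, within the rule's 0.7 kcal/mol; at B3LYP/def2-SVP as at B3LYP-D3(BJ)/def2-SVP, the lower reaction energy belongs to the cyanomethyl member.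

How often such an estimate holds was counted on some computed cases of the class; for further cases it may hold less often.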